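The phenoxy member: `c1ccc(O[C@H:5]([CH2:6][CH:3]=[CH2:4])[CH:2]=[CH2:7])cc1>>c1ccc(O/[CH:5]=[CH:2]/[CH2:7][CH2:4][CH:3]=[CH2:6])cc1`

The 4-chlorophenyl member: `Clc1ccc([C@H:5]([CH2:6][CH:3]=[CH2:4])[CH:2]=[CH2:7])cc1>>Clc1ccc(/[CH:5]=[CH:2]/[CH2:7][CH2:4][CH:3]=[CH2:6])cc1`

One class holds both reactions shown: taken from left to right as drawn, either one is a Cope rearrangement.

One swap separates the two drawings: the phenoxy member has phenoxy on C5, and the 4-chlorophenyl member has 4-chlorophenyl there. Phenoxy is tied to C5 through its oxygen, 4-chlorophenyl through a ring carbon, with its chlorine on the ring position opposite that carbon. Now the left-hand side of each reaction. C5 is a saturated carbon holding that group, one hydrogen and two arms: the methylene C6, joined to C3, which is double-bonded to C4; and C2, double-bonded to C7. On the right-hand side of each stands an unbranched chain of six carbons, running from C5 through C2, C7, C4 and C3 to C6. For both members, C4-C7 forms as a new bond and C6-C5 breaks. C3-C6 rises to a double bond, and so does C5-C2. C4-C3 drops to a single bond, and so does C2-C7. The swapped group stands directly on C5, an atom whose bonds change, on both sides: on the left-hand side C5 still holds C6, and on the right-hand side it is the doubly bonded end of the chain.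

Reactants and products keep their gas-phase structures, and the solvent model is applied to these in a single-point calculation; the level B3LYP-D3(BJ)/def2-SVP and electronic energy are common to the four reaction energies; lower means more negative or less positive, and a lower member is named only where the two differ by more than 1.0 kcal/mol; for both members the reaction energy is taken between the reactant and the product, each at its lowest located minimum, right-hand side less left-hand side.

For the reaction energy in the gas phase the calculation returns -2.4 kcal/mol for the phenoxy member and -5.8 kcal/mol for the 4-chlorophenyl member; the two differ by 3.4 kcal/mol, with the 4-chlorophenyl member the lower.

In a conductor-like polarizable continuum model of toluene the phenoxy member shows a reaction energy of -2.2 kcal/mol, the 4-chlorophenyl member one of -5.7 kcal/mol, so that the 4-chlorophenyl member lies 3.5 kcal/mol lower.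

The 4-chlorophenyl member's reaction energy less the phenoxy member's equals the energy of an exchange on paper, in which the 4-chlorophenyl member's reaction runs forwards and the phenoxy member's backwards.

On going from the gas phase to the conductor-like model of toluene the reaction energy of the phenoxy member shifts by +0.2 kcal/mol, the one of the 4-chlorophenyl member by +0.1 kcal/mol; the difference reads -3.4 kcal/mol in the gas phase and -3.5 kcal/mol in the conductor-like model of toluene and so changes by 0.1 kcal/mol.

In this class, where 218 pairs of 172 reactions are counted, a reaction energy shifts by 0.1 kcal/mol in the median, a difference by 0.2 kcal/mol (sizes only); eight in ten differences change by 0.4 kcal/mol at most; of 157 pairs with a lower member in the gas phase, that member is still the lower in the conductor-like model of toluene in 153, the other one in none, and the call is too close in 4; this pair is part of that count.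

In the case of one more pair from this class, take the difference as it stands in the gas phase and use that value in the conductor-like model of toluene: eight pairs out of ten stay within 0.4 kcal/mol; the lower member stays the lower in 153 of 157 pairs that can be ranked; for a single reaction energy the median shift, 0.1 kcal/mol, is not above the 0.2 kcal/mol by which a difference changes; the accuracy of the continuum model is not what these counts test.

This pair: a change of 0.1 kcal/mol in the difference, within the 0.4 kcal/mol that covers eight pairs in ten; the ranking is the same both times: the 4-chlorophenyl member lies lower in the gas phase and in the conductor-like model of toluene.

How often such an estimate holds was counted on some computed cases of the class; for further cases it may hold less often.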